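The frontier orbitals are the entry to the step `C[C:4](C#N)=[N+:3]=[N-:8].CCN(C)[C:5]#[N:6]>>CCN(C)[C:5]1=[N:6][N:8]=[N:3][C@:4]1(C)C#N`, in which partner A is `C[C:4](C#N)=[N+:3]=[N-:8]`, which bears N3, C4 and N8, and partner B is `CCN(C)[C:5]#[N:6]`, which bears C5 and N6. The setting, unless another is named: electronic energy, B3LYP-D3(BJ)/def2-SVP, the gas phase, with a barrier measured from the separated molecules. Partner A has the HOMO of partner A at -6.7 eV at B3LYP-D3(BJ)/def2-SVP and the LUMO of partner A at -2.4 eV at B3LYP-D3(BJ)/def2-SVP. Partner B has the HOMO of partner B at -6.6 eV at B3LYP-D3(BJ)/def2-SVP and the LUMO of partner B at 1.0 eV at B3LYP-D3(BJ)/def2-SVP. Which pairing of an occupied with an empty orbital lies closer? The gap from the HOMO of partner B to the LUMO of partner A at B3LYP-D3(BJ)/def2-SVP, 4.2 eV, is smaller than the gap from the HOMO of partner A to the LUMO of partner B at B3LYP-D3(BJ)/def2-SVP, 7.6 eV.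

The step drawn here, read from left to right, is a 1,3-dipolar cycloaddition of a diazo compound to a cyano group.

What has to change in the drawn structures? Two bonds form, C4-C5 and N8-N6. C4-N3 drops to a single bond, and the triple bond C5-N6 drops to a double bond. The drawn product holds a five-membered ring. C4 carries a methyl and a cyano group, and C5 carries an amino nitrogen with one ethyl and one methyl group.

How long are the new bonds at the saddle point? The optimised structure, with a single imaginary frequency of 402i cm-1, has lengths of 2.12 Å for C4-C5 and 2.14 Å for N8-N6 at the transition state. The product has a C4-C5 distance of 1.53 Å at the product end of the path and an N8-N6 distance of 1.39 Å. How far has each bond come? The bond orders are of Wiberg's kind, in the IAO basis and the charges are IAO charges. The bond order of C4-C5 at the transition state, 0.36, and that of N8-N6, 0.33, are about the same. In terms of progress, C4-C5 has made 38% of its change in bond order at the transition state, and N8-N6 has made 29% of its change in bond order. The bonds already present in the partners stand at C4-N3 with a bond order of 1.11, C5-N6 with a bond order of 2.33 and N3-N8 with a bond order of 2.36. This is an early transition state, and the path runs in one stage.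

In which direction has charge moved by this point? Partner A has given up 0.10 e of charge at the transition state, and partner B has taken up 0.10 e of charge at the transition state.

What does it cost to bend both partners into shape, and how high is the climb? In the calculation, the 23.8 kcal/mol of electronic energy to distort partner A, the 15.7 kcal/mol of electronic energy to distort partner B and the electronic interaction energy of -19.3 kcal/mol between them add up to the barrier of 20.2 kcal/mol in electronic energy above the separated molecules at B3LYP-D3(BJ)/def2-SVP in the gas phase. Where does the step end? The calculation arrives at a reaction energy that comes to -18.9 kcal/mol in electronic energy between the separate, relaxed molecules of the two sides at B3LYP-D3(BJ)/def2-SVP in the gas phase.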